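Which bonds change in `C[C:8](=[CH2:7])[C:4](C1OCCO1)=[N+:3]=[N-:9]>>C[C:8]1=[C:4](C2OCCO2)[N:3]=[N:9][CH2:7]1`, and how high is the barrier of that step?

One bond has to be made, C7-N9, and the drawing marks no bond as broken. The step drawn here, read from left to right, is a 1,5-electrocyclisation of a vinyldiazo compound to a 3H-pyrazole. Start with the reactant, `[CH2:7]=[C:8](C)[C:4](=[N+:3]=[N-:9])C1OCCO1`, the vinyldiazo compound. The terminal methylene carbon C7 is doubly bonded to C8. C8 carries a methyl group and is singly bonded to C4. C4 is the diazo carbon: it is doubly bonded to N3, which bears the formal positive charge, and N3 is doubly bonded to the terminal nitrogen N9, which bears the formal negative charge. C4 also carries a dioxolane ring, joined through the carbon between its two oxygens. The chain C7, C8, C4, N3, N9 has five atoms, and its two ends are C7 and N9. In the product, `C[C:8]1=[C:4](C2OCCO2)[N:3]=[N:9][CH2:7]1`, the new C7-N9 bond closes a five-membered ring of three carbons and two nitrogens. C7-C8 and C4-N3 drop to single bonds, and C8-C4 rises to a double bond. C7 is now a methylene group between C8 and N9, and the formal charges on N3 and N9 are gone.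

Electronic energies in the gas phase, barriers from the reactant at its lowest located minimum; both levels on geometries from B3LYP-D3(BJ)/def2-SVP. Between B3LYP-D3(BJ)/def2-SVP and B3LYP-D3(BJ)/def2-TZVP this step's barrier moves by +0.3 kcal/mol: from 25.4 kcal/mol to 25.7 kcal/mol. That move has a median of +0.1 kcal/mol in its class (99 steps computed alike) and runs from -0.5 kcal/mol to +0.4 kcal/mol in eight of ten: this step lies inside that span. The class's median move, +0.1 kcal/mol, is slight, and the allowance is what counts; for a next step computed alike expect the barrier at B3LYP-D3(BJ)/def2-TZVP within 0.6 kcal/mol of its barrier at B3LYP-D3(BJ)/def2-SVP plus the class's median: of the steps counted, eight of ten or more bear that out. Before anything is added, this step's two barriers stand 0.3 kcal/mol apart; after the median is added the sum, 25.5 kcal/mol, stands 0.2 kcal/mol away, within the allowance. This step is one of the 99 steps counted.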